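In `CC[C:6]1=[C:9](Cl)[C:3](=[O:10])[C:5](=[O:8])[O:4]1`, an ethyl group sits on C6 and a chlorine atom on C9, the two carbons of the ring double bond, while C3 and C5 each carry a carbonyl oxygen, O10 on C3 and O8 on C5. The step as drawn is `CC[C:6]1=[C:9](Cl)[C:3](=[O:10])[C:5](=[O:8])[O:4]1>>CC[C:6]([C:9](Cl)=[C:3]=[O:10])=[O:4].[C-:5]#[O+:8]`. As drawn, from left to right, this step is a loss of carbon monoxide from a furan-2,3-dione to an alpha-oxoketene. The ring of the reactant has five atoms, in the sequence O4, C5, C3, C9, C6. The ring oxygen O4 is bonded to C5 and to C6. C5 stands between O4 and C3 and bears O8 as its one further substituent, and C3 stands between C5 and C9. The ethyl group holds all the hydrogens of the molecule, and none of its bonds changes. Two bonds break in this step, O4-C5 and C5-C3, and both belong to C5. The ring opens, and C5 departs with O8 as `[C-:5]#[O+:8]`. C5-O8 rises to a triple bond, and as drawn C5 carries a formal negative charge and O8 a formal positive charge. No new bond forms between atoms that were apart; the remaining changes lie along the open chain `CC[C:6](=[O:4])[C:9](Cl)=[C:3]=[O:10]`. O4-C6 rises to a double bond, and C6 is now a ketone carbon bearing the ethyl group. C9-C6 drops to a single bond. C3-C9 rises to a double bond, and C3 is now the middle carbon of the ketene unit, doubly bonded to C9 and to O10, with the chlorine atom on C9.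

Counted from the reactant at its lowest located minimum: electronic energies, gas phase, geometries from B3LYP-D3(BJ)/def2-SVP throughout. This step's barrier is 32.1 kcal/mol at M06-2X/def2-TZVP and 31.0 kcal/mol at ωB97M-V/def2-TZVP: it moves by -1.1 kcal/mol. Eight of ten of the 219 steps of its class computed alike show a move between -1.5 kcal/mol and -0.4 kcal/mol, with a median of -1.0 kcal/mol: this step lies inside that span. Add the class's median to a barrier at M06-2X/def2-TZVP: in eight of ten or more of these steps the sum lay within 0.6 kcal/mol of the barrier at ωB97M-V/def2-TZVP; on a next step of the class allow for as much. For this step the sum is 31.1 kcal/mol and the barrier at ωB97M-V/def2-TZVP 31.0 kcal/mol: 0.1 kcal/mol apart, within the allowance.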